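`CNC(=O)[C@@H]1C[C@H:7]2[CH:5]=[N:8][C@:4]1(C)[N:2]=[N:3]2>>CNC(=O)[C@@H]1C[CH:7]=[CH:5][N:8]=[C:4]1C.[N:3]#[N:2]`

`C[C@@:4]12CC[C@@H:7]([CH:5]=[N:8]1)[N:3]=[N:2]2>>C[C:4]1=[N:8][CH:5]=[CH:7]CC1.[N:3]#[N:2]`

The two reactions drawn here belong to one class: read from left to right, each is a retro-Diels-Alder loss of dinitrogen from the bridged adduct of an azine and an alkene or allene.

In the methylcarbamoyl member and the hydrogen member the core is the same cage, a bicycle with bridgehead atoms C4 and C7 and three bridges of two atoms each. One bridge is the azo unit, N2 and N3 double-bonded to each other, with N2 on C4 and N3 on C7. The second is the imine unit, C5 and N8 double-bonded to each other, with C5 on C7 and N8 on C4. The third is a saturated two-carbon bridge. C4 also carries a methyl group in both. The bonds that break are C4-N2 and N3-C7, and no new bond forms between atoms that were apart. In the ring that stays, C4-N8 rises to a double bond, C7-C5 rises to a double bond and C5-N8 drops to a single bond. N2-N3 ends as the triple bond of dinitrogen. The other product is a ring of six atoms, one of them nitrogen. The one change sits on the carbon of the saturated bridge that is bonded to C4: the methylcarbamoyl member has its methylcarbamoyl group there, joined through the carbonyl carbon, and the hydrogen member has a hydrogen. That carbon stands next to a reacting atom and keeps all its own bonds.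

A barrier means, for both members, the height above the reactant at its lowest located minimum; all barriers here come from one level, B3LYP-D3(BJ)/def2-SVP, in the gas phase; one set of geometries, from B3LYP-D3(BJ)/def2-SVP, serves both kinds of energy, and the harmonic frequencies come from there too; no lower barrier is named where the two lie within 1.0 kcal/mol; the zero-point-corrected energy is the electronic energy plus the zero-point energy of the harmonic vibrations.

In electronic energy one finds a barrier of 8.4 kcal/mol for the methylcarbamoyl member and of 7.1 kcal/mol for the hydrogen member; the gap is 1.3 kcal/mol, and the lower barrier is the hydrogen member's.

The barriers in the zero-point-corrected energy are 6.5 kcal/mol for the methylcarbamoyl member and 5.3 kcal/mol for the hydrogen member; the hydrogen member's is the lower by 1.2 kcal/mol.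

Between electronic energy and the zero-point-corrected energy the two barriers move by -1.9 kcal/mol (the methylcarbamoyl member) and -1.8 kcal/mol (the hydrogen member); taken as the hydrogen member's barrier less the methylcarbamoyl member's, the gap is -1.3 kcal/mol in electronic energy and -1.2 kcal/mol in the zero-point-corrected energy, a move of 0.1 kcal/mol.

For the 416 pairs counted in this class, which 385 reactions make up, a single barrier moves by a median of 1.9 kcal/mol, the gap of a pair by a median of 0.1 kcal/mol, signs left aside; eight of ten gaps stay within 0.1 kcal/mol; where the gap is called in electronic energy, in 71 pairs, the order holds in the zero-point-corrected energy in 59, turns in none and is too close to call in 12; this pair is one of those counted.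

For a further pair of this class, the gap in the zero-point-corrected energy is estimated as the gap in electronic energy, plus or minus 0.1 kcal/mol in eight cases of ten; the barriers themselves move at least twice as far: 1.9 kcal/mol in the median against 0.1 kcal/mol; how true the harmonic treatment is lies outside these numbers.

This pair's own move of the gap, 0.1 kcal/mol, lies within the 0.1 kcal/mol that covers eight cases of ten; the order of the two holds, with the hydrogen member the lower in electronic energy as in the zero-point-corrected energy.

How often such an estimate holds was counted on some computed cases of the class; for further cases it may hold less often.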